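Look at what sits on the reacting atoms in `C=C/[CH:1]=[N+:5](/C)[O-:3].C[C:7]([N+](=O)[O-])=[CH2:6]>>C=C[C@@H:1]1[N:5](C)[O:3][CH2:6][C@@:7]1(C)[N+](=O)[O-]`. The molecule on the left is a nitrone. Its carbon C1 bears one hydrogen and a vinyl group, so the double bond C1-N5 has a second double bond right next to it. N5 carries a methyl group and a formal plus charge, and O3, bonded to N5, carries the formal minus charge. The other molecule is a nitroalkene with two very different alkene carbons. C6 is a plain methylene end with two hydrogens, while C7 has no hydrogen at all and bears a methyl group and a nitro group.

Now follow the labels. Two new bonds form: C1-C7 and O3-C6. The two molecules are therefore joined at both ends of the three-atom unit C1, N5, O3. C1-N5 drops to a single bond, and C7-C6 drops to a single bond. The formal charges on N5 and O3 are gone in the product, while the nitro group keeps its own. The vinyl group has its own carbon-carbon double bond, and that one stands unchanged on C1 in the product.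

The product is a five-membered ring of C1, N5, O3, C6 and C7, an isoxazolidine. C1 and C7 are neighbouring stereocentres in it, and C7 carries four groups other than hydrogen: the methyl group, the nitro group, C6 and C1. At the saddle point the reacting atoms form a ring of five atoms, and this transition state is the endo one. How high is the pass on the way there?

No structure was relaxed in a solvent: each number there rests on single points at the gas-phase geometries and is set against the gas phase; energies are electronic, at B3LYP-D3(BJ)/def2-SVP, the barrier counted from the complex of the two partners; 0.5 kcal/mol or less counts as about the same. The calculation gives this step a barrier of 14.6 kcal/mol in the gas phase. Acetonitrile lowers the barrier by 1.7 kcal/mol in the conductor-like model and lowers it by 1.9 kcal/mol in SMD. Toluene lowers the barrier by 0.9 kcal/mol in the conductor-like model and lowers it by 0.7 kcal/mol in SMD. Acetonitrile leaves the barrier 0.8 kcal/mol below where toluene leaves it, both in the conductor-like model. By charge is meant the IAO charge. The labelled atoms are C1, N5 and O3 of the nitrone and the two alkene carbons C6 and C7, and at them C1-C7 and O3-C6 form, C1-N5 drops to a single bond and C7-C6 drops to a single bond. At the transition state the labelled atoms bear 0.49 e less charge, signs aside, than at the reactant end of the path. Of every 100 steps computed alike whose labelled atoms bear over 0.10 e less charge, signs aside, at the transition state, acetonitrile in the conductor-like model lowers the barrier in 31, leaves it about the same in 36 and raises it in 33: this step is one of the 31 with the lower barrier; in SMD acetonitrile lowers this step's barrier.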